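How much does the barrier of this step depend on the kind of calculation, and what do I allow for on the next step of its kind?

Let us begin with the drawing: `CNC[C:7](=O)[O:6][CH3:2]>>CNC[CH:7]=O.[O:6]=[CH2:2]`. On the left stands one molecule, an ester. C7 is its carbonyl carbon, and it carries a doubly bonded oxygen, O6 and a methylene group that leads on to a secondary amine with a methyl group on its nitrogen. O6 links C7 to the methyl carbon C2, and H2 is one of the three hydrogens on C2.

In this step, as in every member of its class, a carbon-hydrogen bond forms, a carbon-hydrogen bond breaks, a carbon-oxygen bond breaks and a carbon-oxygen single bond becomes a double bond; the members are steps that start from one molecule, all from two public data sets and recomputed here. The class takes in which changing bonds share an atom and leaves out all else in a structure; in size the members go up to 9 non-hydrogen atoms.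

Now follow the labels. H2 travels from C2 across to C7: C2-H2 breaks and C7-H2 forms. C7-O6 breaks in the same step, and O6-C2 rises to a double bond. At the saddle point the reacting atoms C7, O6, C2 and H2 form a ring of four atoms. What is new on the right is this: C7 now bears the former H2 as the hydrogen of an aldehyde, `CNCC=O`, and O6 and C2 depart as formaldehyde, `[CH2:2]=[O:6]`, with two hydrogens remaining on C2.

Geometries from B3LYP-D3(BJ)/def2-SVP; on them electronic energies in the gas phase, barriers from the minimum at the reactant end of the path. This step's barrier is 78.1 kcal/mol at B3LYP-D3(BJ)/def2-SVP and 80.6 kcal/mol at ωB97M-V/def2-TZVP: it moves by +2.5 kcal/mol. Of its class 64 steps are computed alike: for them that move has a median of +2.5 kcal/mol, and eight of ten lie between +1.3 kcal/mol and +4.9 kcal/mol: this step lies inside that span. For a next step of this class computed alike, add the class's median to its barrier at B3LYP-D3(BJ)/def2-SVP and allow 2.4 kcal/mol either way for the barrier at ωB97M-V/def2-TZVP: the sum lay that near in eight of ten or more of the steps counted. Taken as it is, this step's barrier at B3LYP-D3(BJ)/def2-SVP misses the one at ωB97M-V/def2-TZVP by 2.5 kcal/mol; once the median is added the distance is 0.0 kcal/mol (the sum: 80.6 kcal/mol): within the allowance. The 64 steps counted include this step.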